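The question: for `OC[C:7](/[CH:8]=[CH:2]/COC[CH:6]=[CH2:9])=[CH2:3]>>OC[C:7]1=[CH:8][C@@H:2]2COC[C@H:6]2[CH2:9][CH2:3]1`, which bonds change, where does the transition state lie, how do the bonds change along the path, and how high is the barrier?

C7 carries the hydroxymethyl group and a double bond to the methylene end C3, and a single bond joins it to C8. C8 is double-bonded to C2, and C2 carries a methylene that leads to the ether oxygen. A second methylene runs from that oxygen to C6, which is double-bonded to the methylene end C9. Two bonds must form, C2-C6 and C3-C9. C8-C7 rises to a double bond, and C2-C8, C7-C3 and C6-C9 each drop to a single bond. The product `OCC1=C[C@@H]2COC[C@H]2CC1` has a six-membered carbon ring fused to a five-membered ring that holds the ether oxygen.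

The step drawn here, read from left to right, is an intramolecular Diels-Alder reaction.

The forecaster judged that neither the hydroxymethyl group on C7 nor the methylene on C6 would activate its partner strongly. It expected the barrier of an unactivated step with some help from the tether. The forecaster reasoned that the short tether would tie C2 to C6, so that C2-C6 should run ahead of C3-C9. The forecaster expected a central transition state. It also expected one continuous stage through a single saddle.

Turning to the calculation, unless something else is named, an energy here is an electronic energy at B3LYP-D3(BJ)/def2-SVP in the gas phase and a barrier is counted from the minimum at the reactant end of the path. Bond orders are Wiberg bond orders in the IAO basis. The atoms to watch are C2, C6, C3 and C9, and in the computed path the point at 27% of the stretch of the path in which the bonds change has an electronic energy at B3LYP-D3(BJ)/def2-SVP in the gas phase of 18.5 kcal/mol above the minimum at the reactant end of the path, with 2.41 Å for C2-C6 (bond order 0.14), 2.54 Å for C3-C9 (0.14).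

Where does the transition state lie? The transition state comes at 46% of the stretch of the path in which the bonds change. The blind forecast that the transition state would be central does not hold: early or late is judged here by the bond orders: on average the two forming bonds have come 34% of their way at the transition state (early under 40%, late over 60%), which makes it early; the place on the way, in per cent of the stretch, is a second measure.

Do C2-C6 and C3-C9 change together or one after the other? The blind forecast that C2-C6 would change before C3-C9 along the path does not hold: along the path C3-C9 and C2-C6 change together. At the transition state, C3-C9 and C2-C6 are about equally far along. Over the path as a whole, C2-C6 reaches half of its change at 57% of the stretch of the path in which the bonds change, and C3-C9 reaches half of its change at 55% of that stretch.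

How many stages does the path have? The blind forecast that the path would run in one stage holds: the path runs in one stage.

How high is the barrier? The calculation gives a 25.6 kcal/mol barrier in electronic energy above the minimum at the reactant end of the path at ωB97M-V/def2-TZVP//B3LYP-D3(BJ)/def2-SVP in the gas phase. The path's own figure is a 21.8 kcal/mol barrier in electronic energy above the minimum at the reactant end of the path at B3LYP-D3(BJ)/def2-SVP in the gas phase. The blind forecast of 24.0 kcal/mol for the barrier in electronic energy above the minimum at the reactant end of the path at B3LYP-D3(BJ)/def2-SVP in the gas phase was 2.2 kcal/mol too high.

Next, C2-C6 and C3-C9 again: the point at 96% of the stretch of the path in which the bonds change has an electronic energy at B3LYP-D3(BJ)/def2-SVP in the gas phase of 19.1 kcal/mol below the minimum at the reactant end of the path, with 1.67 Å for C2-C6 (bond order 0.90), 1.70 Å for C3-C9 (0.94). At 96% of that stretch the path is not yet at its end: the energy there lies 16.8 kcal/mol above the minimum at the product end of the path. The step has a reaction energy that comes to -35.9 kcal/mol in electronic energy between the minima at the two ends of the path at B3LYP-D3(BJ)/def2-SVP in the gas phase.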